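`Brc1ccc(C[C:5]#[CH:2])cc1.Cl[B:1](Cl)[Cl:6]`

Let us start with what the drawing gives us. In the alkyne, C2 is the terminal carbon and carries one hydrogen. C5 carries a methylene group, and that methylene joins a benzene ring with a bromine in the para position. Boron, B1, carries three chlorines, and one of them is labelled Cl6.

We write the step out on the board: `Brc1ccc(C[C:5]#[CH:2])cc1.Cl[B:1](Cl)[Cl:6]>>Cl[B:1](Cl)/[CH:2]=[C:5](/Cc1ccc(Br)cc1)[Cl:6]`.

As drawn, from left to right, this step is a haloboration of an alkyne, boron and the halogen adding to one side over four centres.

So C2-B1 and C5-Cl6 are new bonds, and B1-Cl6 breaks. C2-C5 is drawn triple on the left and double on the right. In the product, boron stands on C2 and chlorine stands on C5, next to the methylene group.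

How high is the saddle point between these two sides? And how far does that number differ from one level to another? Our saddle point and the minima on both sides were optimised at B3LYP-D3(BJ)/def2-SVP, and every other level is a single point on those geometries. One convention goes on the board now: here the level is B3LYP-D3(BJ)/def2-SVP in the gas phase, energies are told in electronic energy and a barrier is measured from the separated molecules, save where something else is named.

We take the other levels one name at a time, and we begin with the shifts. For our opening entry, set against B3LYP-D3(BJ)/def2-SVP, B3LYP/6-31G(d)//B3LYP-D3(BJ)/def2-SVP raises the barrier, counted from the separated molecules, by 7.2 kcal/mol; both barriers are in electronic energy in the gas phase. We keep that name and change the basis set: set against B3LYP-D3(BJ)/def2-SVP, B3LYP/def2-SVP//B3LYP-D3(BJ)/def2-SVP raises the barrier, counted from the separated molecules, by 8.3 kcal/mol; both barriers are in electronic energy in the gas phase. Now we bring in the third of this family: set against B3LYP-D3(BJ)/def2-SVP, B3LYP-D3(BJ)/def2-TZVP//B3LYP-D3(BJ)/def2-SVP raises the barrier, counted from the separated molecules, by 3.9 kcal/mol; both barriers are in electronic energy in the gas phase. Then we turn to a new name: set against B3LYP-D3(BJ)/def2-SVP, M06-2X/6-31G(d)//B3LYP-D3(BJ)/def2-SVP raises the barrier, counted from the separated molecules, by 3.9 kcal/mol; both barriers are in electronic energy in the gas phase. The final entry in this column is the remaining name: set against B3LYP-D3(BJ)/def2-SVP, PBE0-D3(BJ)/def2-SVP//B3LYP-D3(BJ)/def2-SVP lowers the barrier, counted from the separated molecules, by 3.0 kcal/mol; both barriers are in electronic energy in the gas phase.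

Now we write the barriers themselves, starting from the geometry's own level and then keeping the same order of levels. Keeping the structures of the saddle point and of the minima on both sides as B3LYP-D3(BJ)/def2-SVP gave them, the barrier in electronic energy above the separated molecules in the gas phase is 7.5 kcal/mol at B3LYP-D3(BJ)/def2-SVP, 14.7 kcal/mol at B3LYP/6-31G(d), 15.8 kcal/mol at B3LYP/def2-SVP, 11.4 kcal/mol at B3LYP-D3(BJ)/def2-TZVP, 11.4 kcal/mol at M06-2X/6-31G(d) and 4.5 kcal/mol at PBE0-D3(BJ)/def2-SVP.

The other end of the step gets a column of its own, in that same order. We open it with a -24.2 kcal/mol reaction energy between the separate, relaxed molecules of the two sides, in electronic energy at B3LYP-D3(BJ)/def2-SVP in the gas phase. Under that we write a -19.4 kcal/mol reaction energy between the separate, relaxed molecules of the two sides, in electronic energy at B3LYP/6-31G(d)//B3LYP-D3(BJ)/def2-SVP in the gas phase. Next comes a -17.4 kcal/mol reaction energy between the separate, relaxed molecules of the two sides, in electronic energy at B3LYP/def2-SVP//B3LYP-D3(BJ)/def2-SVP in the gas phase. The column continues with a -21.3 kcal/mol reaction energy between the separate, relaxed molecules of the two sides, in electronic energy at B3LYP-D3(BJ)/def2-TZVP//B3LYP-D3(BJ)/def2-SVP in the gas phase. Then we have a -22.7 kcal/mol reaction energy between the separate, relaxed molecules of the two sides, in electronic energy at M06-2X/6-31G(d)//B3LYP-D3(BJ)/def2-SVP in the gas phase. The column closes with a -27.2 kcal/mol reaction energy between the separate, relaxed molecules of the two sides, in electronic energy at PBE0-D3(BJ)/def2-SVP//B3LYP-D3(BJ)/def2-SVP in the gas phase.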